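`O=c1o[cH:8][c:7](C(F)(F)F)[cH:6][cH:9]1.[CH:5]#[CH:2]>>O=C1O[C@@H:8]2[C:7](C(F)(F)F)=[CH:6][C@H:9]1[CH:5]=[CH:2]2`

`O=c1o[cH:8][c:7](C(F)(F)F)[cH:6][cH:9]1.COB(OC)[C:5]#[CH:2]>>COB(OC)[C:5]1=[CH:2][C@@H:8]2OC(=O)[C@H:9]1[CH:6]=[C:7]2C(F)(F)F`

One class holds both reactions shown: taken from left to right as drawn, either one is a Diels-Alder reaction of a 2-pyrone with an alkyne.

The hydrogen member and the dimethoxyboryl member have the same molecule on the left-hand side, a six-membered pyrone ring with a trifluoromethyl group. In that ring the ring oxygen links the carbonyl carbon to C8, the trifluoromethyl group stands on C7, and C6 and C9 complete the path back to the carbonyl carbon. Its partner on the left-hand side is an alkyne, whose two triply bonded carbons are C5 and C2. On the right-hand side of each reaction stands one bridged bicyclic molecule. Two bonds form, C9-C5 and C8-C2, and the drawing shows no link between two atoms that is lost. C6-C7 rises to a double bond. C9-C6 and C7-C8 drop to single bonds, and C5-C2 drops from a triple to a double bond. C8 and C9 are the bridgeheads of the product, linked by three bridges of two atoms each: C7 and C6, C2 and C5, and the ring oxygen with the carbonyl carbon. The one group that is changed stands on C5: a hydrogen atom in the hydrogen member, a dimethoxyboryl group in the dimethoxyboryl member. On each side it sits directly on an atom whose bonds change, an alkyne carbon on the left-hand side and, on the right-hand side, a ring carbon bonded to the bridgehead C9 and doubly bonded to C2.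

Reactants and products keep the structures optimised at B3LYP-D3(BJ)/def2-SVP, at whichever level their energy is computed; lower means more negative or less positive, and a lower member is named only where the two differ by more than 1.0 kcal/mol; for both members the reaction energy is taken between the separate, relaxed molecules of the two sides, right-hand side less left-hand side; gas phase and electronic energy are common to the four reaction energies. At B3LYP-D3(BJ)/def2-SVP, -39.7 kcal/mol is computed as the reaction energy of the hydrogen member, -34.7 kcal/mol as that of the dimethoxyboryl member, so that the hydrogen member lies 5.0 kcal/mol lower. Taken at ωB97M-V/def2-TZVP, the reaction energy is -41.0 kcal/mol in the hydrogen member's case and -36.0 kcal/mol in the dimethoxyboryl member's; the hydrogen member's reaction energy is the lower of the two, by 5.0 kcal/mol. The difference, the dimethoxyboryl member's reaction energy less the hydrogen member's, is what a formal exchange would cost or give: the dimethoxyboryl member's reaction forwards together with the hydrogen member's backwards. As the level changes, the hydrogen member's reaction energy shifts by -1.3 kcal/mol, the dimethoxyboryl member's by -1.3 kcal/mol; the difference is +5.0 kcal/mol both times: unchanged to the tenth. For 533 pairs from 315 reactions of the class, a pair's difference changes by a median of 0.4 kcal/mol, against 1.9 kcal/mol for a reaction energy alone, both as sizes; in eight pairs out of ten the change is 0.9 kcal/mol or less; a lower member can be named at B3LYP-D3(BJ)/def2-SVP in 414 pairs: at ωB97M-V/def2-TZVP the same member is lower in 391, the other in none, and the call is too close in 23; this pair was itself counted. For one more pair from the class, take the difference at ωB97M-V/def2-TZVP to be its value at B3LYP-D3(BJ)/def2-SVP: within 0.9 kcal/mol of that value eight times out of ten; in 391 of the 414 ranked pairs the lower member stays the same; single reaction energies are shifted at least twice as much, 1.9 kcal/mol against 0.4 kcal/mol in the median; agreement between the two settings is counted; the accuracy of either level is a separate matter. The rule holds exactly here: the difference is the same to the tenth at both settings; the hydrogen member stays the lower member, at B3LYP-D3(BJ)/def2-SVP and at ωB97M-V/def2-TZVP.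

How often such an estimate holds was counted on some computed cases of the class; for further cases it may hold less often.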